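Reactant end, every bond still as drawn on the left: `C[N+:3](=[CH2:4])[N-:1]C(=O)C(F)(F)F.Fc1ccc([C:5]#[CH:8])cc1>>C[N:3]1[CH2:4][CH:8]=[C:5](c2ccc(F)cc2)[N:1]1C(=O)C(F)(F)F`.

As drawn, from left to right, this step is a 1,3-dipolar cycloaddition of an azomethine imine to an alkyne.

Reading the left side, atom by atom. In the molecule with the charges, N3 holds the positive formal charge. It carries a methyl group, has a double bond to the methylene carbon C4, and has a single bond to N1. N1 holds the negative formal charge and carries a carbonyl group, which in turn bears a trifluoromethyl group. In the other molecule, C5 and C8 are joined by a triple bond. C8 is the terminal carbon with its hydrogen, and C5 carries the benzene ring with the fluorine on it.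

Now the right side. C4 is bonded to C8, and N1 is bonded to C5, so a five-membered ring closes through N1, N3, C4, C8 and C5. Two bonds form, C4-C8 and N1-C5. The drawing has C4-N3 as a single bond and C8-C5 as a double bond, and the formal charges on N1 and N3 are gone. The methyl group stays on N3, the carbonyl group on N1 and the benzene ring on C5.

Conventions for these notes: unless something else is named, an energy here is an electronic energy at B3LYP-D3(BJ)/def2-SVP in the gas phase and a barrier is counted from the complex of the two partners. Also, bond orders are Wiberg bond orders in the IAO basis.

Where does the transition state lie? The transition state comes at 23% of the stretch of the path in which the bonds change. Is it early or late by the bond orders? Early or late is judged here by the bond orders: on average the two forming bonds have come 24% of their way at the transition state (early under 40%, late over 60%), which makes it early; the place on the way, in per cent of the stretch, is a second measure.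

At the saddle point, look at C4 and C8, then at N1 and C5. 23% of the way along the stretch of the path in which the bonds change, the electronic energy at B3LYP-D3(BJ)/def2-SVP in the gas phase lies 11.2 kcal/mol above the complex of the two partners; C4-C8 measures 2.08 Å (bond order 0.38), N1-C5 measures 2.71 Å (0.12). Which of the two new bonds has come further there? At the transition state, C4-C8 is further along than N1-C5. How high is the barrier? The calculation gives an 11.2 kcal/mol barrier at B3LYP-D3(BJ)/def2-SVP in the gas phase, in electronic energy, above the complex of the two partners, next to a 16.1 kcal/mol barrier at ωB97M-V/def2-TZVP//B3LYP-D3(BJ)/def2-SVP in the gas phase, in electronic energy, above the complex of the two partners.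

The path has a single stage.

Now to N1-C5, the new bond at the carbon with the benzene ring, with C4-C8 beside it. 74% of the way along the stretch of the path in which the bonds change, the electronic energy at B3LYP-D3(BJ)/def2-SVP in the gas phase lies 10.7 kcal/mol below the complex of the two partners; C4-C8 measures 1.54 Å (bond order 0.95), N1-C5 measures 2.03 Å (0.55). Note that the point at 74% of that stretch is not the path's end: its energy stands 37.6 kcal/mol above the minimum at the product end of the path. For the whole step, the calculation has a reaction energy of -48.3 kcal/mol at B3LYP-D3(BJ)/def2-SVP in the gas phase, in electronic energy, between the minima at the two ends of the path.

Do C4-C8 and N1-C5 change together or one after the other? Along the path N1-C5 lags behind C4-C8. And where along the stretch does each bond reach its midpoint? C4-C8 is half changed at 29% of the stretch of the path in which the bonds change, and N1-C5 is half changed at 71% of that stretch.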